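Take the step as drawn: `c1c(C[N:7]2[C@H]3c4c(N5[C@@H]([C@H]3CC2)CCC5)cccc4)ccc(C)c1.[CH3:2][Br:4]>>Cc1ccc(C[N@@+:7]2([CH3:2])CC[C@@H]3[C@H]4CCCN4c4ccccc4[C@@H]32)cc1.[Br-:4]`. What sits on the reacting atoms? N7 carries three carbons: a methylene that links it to a methyl-bearing benzene ring, and two ring carbons, one a methylene and the other a methine. C2 carries three hydrogens and Br4. Which bonds change? N7-C2 forms and C2-Br4 breaks. In the products, N7 bears four carbons and a positive charge, and Br4 stands alone as bromide.

What happens here is a displacement of halide from an alkyl halide by a tertiary amine.

So how large is the barrier? And is there one answer to that, or several? Which kind of energy do you quote, and what do you take as your zero? You need a common footing before any number means anything.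

The source of both geometries and energies is the neural network potential OrbMol v2. For this class, barriers count from the separate molecules, as gas-phase electronic energy, save where noted. On that footing, the step has a barrier of 24.2 kcal/mol, in electronic energy, above the isolated molecules. One initial conformer stands behind the barrier.

Now change the kind of energy. What does the treatment after Grimme do with the low modes? It counts each vibration as something between an oscillator and a free rotor, and the softer the vibration, the closer to the rotor. The same saddle point now carries a barrier of 37.5 kcal/mol, in free energy (low modes treated after Grimme, 298 K, 1 atm), above the separate molecules. Free energy instead of electronic energy lifts the barrier counted from the separate molecules by 13.3 kcal/mol.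

What about the zero? You have two candidates here: the isolated molecules, and the pair that they form. Take the pair, and you can quote a barrier of 33.0 kcal/mol, in electronic energy, above the complex of the two partners. Counting from the partners' complex instead of the separate molecules adds 8.8 kcal/mol to the electronic barrier. One more number belongs to this saddle point, and you can quote that too: a barrier of 34.4 kcal/mol, in free energy, above the partners' complex. The potential approximates ωB97M-V with def2-TZVPD.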